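How far along its path does the saddle point of this ketene and aldehyde step lie, and does that go with the rest of its class?

Let us begin at the reactant end of the path, before any bond has started to change, with the whole step drawn and its reacting atoms labelled: `CC[CH:1]=[C:7]=O.Fc1cc(F)cc([CH:3]=[O:4])c1>>CC[C@H:1]1[C:7](=O)[O:4][C@@H:3]1c1cc(F)cc(F)c1`. As drawn, from left to right, this step is a [2+2] cycloaddition of a ketene with a carbonyl compound to a beta-lactone.

Take the ketene, `CC[CH:1]=[C:7]=O`, on its own. Its chain ends in C7, which holds one double bond to C1 and another to its own oxygen, and which carries no hydrogen. C1 carries one hydrogen and an ethyl group. The other molecule, `[O:4]=[CH:3]c1cc(F)cc(F)c1`, is an aldehyde. Its carbonyl group is the double bond between C3 and O4. C3 carries one hydrogen and a benzene ring, and that ring bears two fluorine atoms, both meta to the ring carbon attached to C3. Neither fluorine stands on a reacting atom.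

Now follow the labels across the arrow. C1 and C3 become joined: the C1-C3 bond forms. C7 and O4 become joined: the C7-O4 bond forms. These are the two new bonds of the step. The old double bonds change as well: C1-C7 drops to a single bond, and C3-O4 drops to a single bond. No atom leaves, for every atom of the two reactants stands in the product.

That product, `CC[C@H:1]1[C:7](=O)[O:4][C@@H:3]1c1cc(F)cc(F)c1`, holds a ring of four atoms. Going round it from C1, one meets C7, O4 and C3, and C3 is bonded back to C1. C7 keeps the oxygen it brought from the ketene, now as the carbonyl oxygen beside the ring oxygen O4. C1 keeps its hydrogen and its ethyl group, and C3 keeps its hydrogen and its difluorinated benzene ring, so these two groups stand on neighbouring ring carbons. C1 and C3 each end with four different groups, and the product is drawn with a defined configuration at both.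

Counted from the complex of the two partners, the energies are electronic, at B3LYP-D3(BJ)/def2-SVP in the gas phase; how far a bond has come is measured by the share made of its change in Wiberg bond order from end to end of the path. 22.2 kcal/mol is the barrier, -25.0 kcal/mol the reaction energy. The saddle point has C1-C3 at 2.56 Å (bond order 0.25) and C7-O4 at 1.62 Å (bond order 0.59). On the mean the two forming bonds have come 41% of their way at the saddle point; the 342 steps of its class computed alike show a median of 34%, eight of ten between 29% and 41%: this step lies at the upper edge of that span, within a point of its end. Halved at the median of their reaction energies, -30.7 kcal/mol, these steps show a median of 32% at the saddle points of the more downhill half and of 36% in the other half: 4 points apart, the more downhill half the less far along, but step by step the tie is weak (a correlation of +0.33 between reaction energy and progress; under +0.50): in this class the two halves do not part clearly; this step is of the less downhill half. Beside two other classes computed alike, from the most downhill on, each with its median reaction energy and the median of how far the bonds have come at its saddle points: a 1,3-dipolar cycloaddition of a nitrile oxide to an alkyne, 118 steps: -76.2 kcal/mol, 18%; this step's class, 342 steps: -30.7 kcal/mol, 34%; a cheletropic loss of carbon monoxide from a cyclic ketone to a diene, 333 steps: +28.4 kcal/mol, 58%. A next step of this step's class has 7 points to allow for around the class's median: eight of ten or more of its steps keep within that.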